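In `C1CC(CC[S@H+:4][SiH2-:5])C1>>C1CC(CC[S:4][SiH3:5])C1`, the bond to be made is Si5-H4 and the bond to be broken is S4-H4.

The step drawn here, read from left to right, is a shift of a hydrogen from sulfur to silicon in the Lewis adduct of a silylene with a single thiol molecule, the second half of the insertion into the S-H bond, computed in the gas phase.

What stands at sulfur in the reactant? S4 carries a formal positive charge and three bonds: to H4, to Si5, and to a methylene carbon of a two-carbon chain. That chain ends on a carbon of a four-membered carbon ring.

What stands at silicon? Si5 carries a formal negative charge, two hydrogens, and its bond to S4; H4 is absent from it.

And in the product? Both formal charges are gone. S4 has two bonds, to Si5 and to the chain, and no hydrogen. Si5 has three hydrogens, the former H4 among them.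

Every barrier is taken from the reactant at its lowest located minimum; one level serves throughout, B3LYP-D3(BJ)/def2-SVP, and the energies are electronic; no structure was relaxed in a solvent model: each such model acts on the gas-phase geometries as they are.

For this step a barrier of 15.5 kcal/mol in the gas phase stands beside one of 20.2 kcal/mol in a conductor-like polarizable continuum model of acetonitrile: the change of medium shifts the barrier by +4.7 kcal/mol.

With 141 steps of this class counted, the same change of medium shifts the barrier by +3.7 kcal/mol in the median, and by +2.8 kcal/mol to +4.6 kcal/mol in eight of ten; this step belongs to those counted and lies above that span.

Turning to a further step of this class, its barrier in the gas phase plus 3.7 kcal/mol stands for the one in the conductor-like model of acetonitrile, in most cases within 0.9 kcal/mol (so far does the span reach from its median); the margin is on the shift alone, not on how true the continuum model is.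

Worked through for this step, 15.5 kcal/mol plus 3.7 kcal/mol equals 19.2 kcal/mol; the barrier computed in the conductor-like model of acetonitrile is 20.2 kcal/mol, a distance of 1.0 kcal/mol, outside the margin; had nothing been added, 4.7 kcal/mol would lie between the two.

How often such an estimate holds was counted on some computed cases of the class; for further cases it may hold less often.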